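`COC[C@H:6]1[CH:9]=[CH:4][CH2:2][O:5][S@:7]1=O`

C6 carries a methoxymethyl group and is bonded to the sulfur S7, which bears an exocyclic oxygen and the ring oxygen O5. O5 is joined to the methylene carbon C2. Between C2 and C6 stand C4 and C9, linked by the double bond of this six-membered ring. The reaction as drawn is `COC[C@H:6]1[CH:9]=[CH:4][CH2:2][O:5][S@:7]1=O>>COC/[CH:6]=[CH:9]/[CH:4]=[CH2:2].O=[S:7]=[O:5]`. On the right stand the diene `[CH2:2]=[CH:4]/[CH:9]=[CH:6]/COC`, with the methoxymethyl group on its C6 end, and sulfur dioxide, `O=S=O`.

As drawn, from left to right, this step is a retro-hetero-Diels-Alder loss of sulfur dioxide from a sultine to a diene.

Which bonds have to change? C6-S7 and C2-O5 break. C6-C9 and C4-C2 rise to double bonds, C9-C4 drops to a single bond, and O5-S7 gains double-bond character.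

How hard should this be from the structures alone? The forecaster judged both breaking bonds to be weak and polar. The forecaster reasoned that the methoxymethyl group would ease the barrier slightly by stabilising a partial positive charge on its carbon.

Where should the step end? The forecaster expected conjugation in the diene and the very stable sulfur dioxide molecule to pull toward the products. Against this it reasoned that two sigma bonds would be traded for one pi bond and one sulfur-oxygen pi bond. The step should then end uphill in electronic energy.

How high is the climb? At the saddle point the reacting atoms form a ring of six atoms, endo in shape. What follows is electronic energy at ωB97M-V/def2-TZVP on geometries from B3LYP-D3(BJ)/def2-SVP in the gas phase wherever nothing else is named, with each barrier counted from the reactant at its lowest located minimum. The calculation arrives at a barrier of 26.7 kcal/mol in electronic energy above the reactant at its lowest located minimum at ωB97M-V/def2-TZVP//B3LYP-D3(BJ)/def2-SVP in the gas phase. On the height of the climb, the blind forecast of 25.0 kcal/mol for the barrier in electronic energy above the reactant at its lowest located minimum at ωB97M-V/def2-TZVP//B3LYP-D3(BJ)/def2-SVP in the gas phase came out 1.7 kcal/mol too low, which counts as a hit.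

Where does the count begin? The end of the path offers a starting point of its own, and from there the calculation has a barrier of 26.7 kcal/mol in electronic energy above the minimum at the reactant end of the path at ωB97M-V/def2-TZVP//B3LYP-D3(BJ)/def2-SVP in the gas phase.

What do other levels make of this saddle point? The barrier in electronic energy above the reactant at its lowest located minimum in the gas phase, always with the saddle point and the minima on both sides as optimised at B3LYP-D3(BJ)/def2-SVP, comes to 22.4 kcal/mol at B3LYP-D3(BJ)/def2-SVP, 26.9 kcal/mol at ωB97X-D/6-311+G(d,p), 25.0 kcal/mol at ωB97X-D/def2-TZVP and 26.7 kcal/mol at ωB97M-V/def2-TZVP. Two of these steps can also be read as shifts. Seen that way, in electronic energy in the gas phase, the change from B3LYP-D3(BJ)/def2-SVP to ωB97X-D/6-311+G(d,p)//B3LYP-D3(BJ)/def2-SVP raises the barrier, counted from the reactant at its lowest located minimum, by 4.5 kcal/mol. Likewise, in electronic energy in the gas phase, the change from B3LYP-D3(BJ)/def2-SVP to ωB97X-D/def2-TZVP//B3LYP-D3(BJ)/def2-SVP raises the barrier, counted from the reactant at its lowest located minimum, by 2.6 kcal/mol.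

What does a surrounding continuum do to the barrier? Going from the gas phase to a conductor-like polarizable continuum model of acetonitrile at B3LYP-D3(BJ)/def2-SVP, in electronic energy, lowers the barrier, counted from the reactant at its lowest located minimum, by 1.2 kcal/mol. In turn, going from the gas phase to the SMD (solvation model based on density) continuum model of acetonitrile at B3LYP-D3(BJ)/def2-SVP, in electronic energy, moves the barrier, counted from the reactant at its lowest located minimum, by 1.0 kcal/mol, which counts as about the same. Next, going from the gas phase to a conductor-like polarizable continuum model of toluene at B3LYP-D3(BJ)/def2-SVP, in electronic energy, moves the barrier, counted from the reactant at its lowest located minimum, by 0.6 kcal/mol, which counts as about the same. Finally, going from the gas phase to the SMD (solvation model based on density) continuum model of toluene at B3LYP-D3(BJ)/def2-SVP, in electronic energy, moves the barrier, counted from the reactant at its lowest located minimum, by 0.5 kcal/mol, which counts as about the same.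

Where does the step lead? The path ends with a reaction energy of 7.3 kcal/mol in electronic energy between the minima at the two ends of the path at ωB97M-V/def2-TZVP//B3LYP-D3(BJ)/def2-SVP in the gas phase. The same path also carries a reaction energy of 10.6 kcal/mol in electronic energy between the minima at the two ends of the path at B3LYP-D3(BJ)/def2-SVP in the gas phase. The two sides also have a reaction energy of 9.8 kcal/mol in electronic energy between the separate, relaxed molecules of the two sides at ωB97M-V/def2-TZVP//B3LYP-D3(BJ)/def2-SVP in the gas phase. The blind forecast of 9.0 kcal/mol for the reaction energy in electronic energy between the separate, relaxed molecules of the two sides at ωB97M-V/def2-TZVP//B3LYP-D3(BJ)/def2-SVP in the gas phase came out 0.8 kcal/mol too low, which counts as a hit.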